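In `CC/[N:5]=[C:7](\C)[O:6][C:8](=O)c1ccncc1`, N5 carries an ethyl group and is double-bonded to C7. C7 bears a methyl group and O6. O6 is single-bonded to C8, a carbonyl carbon that also bears a pyridine ring.

What changes between the two ends? The product is `CC[N:5]([C:7](C)=[O:6])[C:8](=O)c1ccncc1`, where N5 carries the ethyl group, C7 and C8. The N5-C8 bond forms and the O6-C8 bond breaks. The carbonyl group with its pyridine ring thus passes from O6 to N5. C7-O6 rises to a double bond, and C7-N5 drops to a single bond. As drawn, from left to right, this step is a Mumm rearrangement.

How high is the barrier, what becomes of the number when the kind of energy or the level changes, and where does the step end? Unless the sentence names something else, read every energy as electronic energy at ωB97M-V/def2-TZVP on geometries from B3LYP-D3(BJ)/def2-SVP in the gas phase and every barrier as measured from the reactant at its lowest located minimum. For this step, the calculation finds a 20.5 kcal/mol barrier at ωB97M-V/def2-TZVP//B3LYP-D3(BJ)/def2-SVP in the gas phase, in electronic energy, above the reactant at its lowest located minimum.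

What does each kind of energy make of the same saddle point? With zero-point energy included, the step has a 19.4 kcal/mol barrier at ωB97M-V/def2-TZVP//B3LYP-D3(BJ)/def2-SVP in the gas phase, in electronic energy with zero-point energy, above the reactant at its lowest located minimum. At B3LYP-D3(BJ)/def2-SVP in the gas phase, electronic energy with zero-point energy in place of electronic energy lowers the barrier, counted from the reactant at its lowest located minimum, by 1.1 kcal/mol. Enthalpy brings a 19.2 kcal/mol barrier at ωB97M-V/def2-TZVP//B3LYP-D3(BJ)/def2-SVP in the gas phase, in enthalpy, above the reactant at its lowest located minimum. At B3LYP-D3(BJ)/def2-SVP in the gas phase, enthalpy in place of electronic energy lowers the barrier, counted from the reactant at its lowest located minimum, by 1.3 kcal/mol. Free energy brings a 20.3 kcal/mol barrier at ωB97M-V/def2-TZVP//B3LYP-D3(BJ)/def2-SVP in the gas phase, in free energy (harmonic, 1 atm), above the reactant at its lowest located minimum.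

What of the soft vibrations? The treatment of low modes after Grimme gives each vibration an entropy between that of a harmonic oscillator and that of a free rotor, closer to the rotor the softer the vibration, and leaves zero-point energy and enthalpy harmonic. With that treatment, the step has a 19.9 kcal/mol barrier at ωB97M-V/def2-TZVP//B3LYP-D3(BJ)/def2-SVP in the gas phase, in free energy (low modes after Grimme, 1 atm), above the reactant at its lowest located minimum.

Does the standard state touch the number? The harmonic treatment in the other standard state gives a 20.3 kcal/mol barrier at ωB97M-V/def2-TZVP//B3LYP-D3(BJ)/def2-SVP in the gas phase, in free energy (harmonic, 1 M), above the reactant at its lowest located minimum. The low-mode treatment in that state gives a 19.9 kcal/mol barrier at ωB97M-V/def2-TZVP//B3LYP-D3(BJ)/def2-SVP in the gas phase, in free energy (low modes after Grimme, 1 M), above the reactant at its lowest located minimum.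

What do other levels make of the same geometries? With the saddle point and the minima on both sides kept as optimised at B3LYP-D3(BJ)/def2-SVP, the barrier in electronic energy above the reactant at its lowest located minimum in the gas phase comes to 19.6 kcal/mol at B3LYP-D3(BJ)/def2-SVP, 19.7 kcal/mol at B3LYP-D3(BJ)/6-31G(d), 19.5 kcal/mol at ωB97X-D/6-311+G(d,p), 19.8 kcal/mol at ωB97X-D/def2-SVP and 20.5 kcal/mol at ωB97M-V/def2-TZVP. Level by level, going from B3LYP-D3(BJ)/def2-SVP to B3LYP-D3(BJ)/6-31G(d)//B3LYP-D3(BJ)/def2-SVP, in electronic energy in the gas phase, moves the barrier, counted from the reactant at its lowest located minimum, by 0.1 kcal/mol: the two values count as about the same. In the same way, going from B3LYP-D3(BJ)/def2-SVP to ωB97X-D/6-311+G(d,p)//B3LYP-D3(BJ)/def2-SVP, in electronic energy in the gas phase, moves the barrier, counted from the reactant at its lowest located minimum, by 0.1 kcal/mol: the two values count as about the same. Likewise, going from B3LYP-D3(BJ)/def2-SVP to ωB97X-D/def2-SVP//B3LYP-D3(BJ)/def2-SVP, in electronic energy in the gas phase, moves the barrier, counted from the reactant at its lowest located minimum, by 0.2 kcal/mol: the two values count as about the same.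

Where does the step lead? The path closes with a reaction energy of -16.6 kcal/mol at B3LYP-D3(BJ)/def2-SVP in the gas phase, in electronic energy, between the minima at the two ends of the path. The step also has a reaction energy of -15.0 kcal/mol at ωB97M-V/def2-TZVP//B3LYP-D3(BJ)/def2-SVP in the gas phase, in electronic energy, between the minima at the two ends of the path.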